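`C[C:1]([CH3:9])=[CH:10][CH-:7][N+:3]#[C:5]c1ccccc1>>C[C:1](=[CH2:9])/[CH:10]=[CH:7]\[N:3]=[CH:5]\c1ccccc1`

`C[C:1]([CH3:9])=[CH:10][CH-:7][N+:3]#[C:5]C#N>>C[C:1](=[CH2:9])/[CH:10]=[CH:7]\[N:3]=[CH:5]\C#N`

The pair shown is made of two reactions of a single class: each time, from left to right as drawn, a [1,6] shift of hydrogen from a methyl group, cis to the dipole on the far carbon of the vinyl group, to the nitrile carbon of a C-vinyl nitrile ylide, giving a 2-azatriene.

The same chain of reacting atoms runs through both reactions. On the left-hand side of each stands a nitrile ylide: C5 carries a triple bond to N3, which bears the positive formal charge; N3 is joined to C7, which bears the negative formal charge; C7 is joined to C10, and C10 is double-bonded to C1. C1 carries two methyl groups, one of them the C9 methyl group holding H9. On the right-hand side of each stands a product with no formal charges. The H9-C5 bond is new there, and the H9-C9 bond is gone. C9-C1 rises to a double bond, which makes C9 a methylene end. C10-C7 also rises to a double bond, and C1-C10 drops to a single bond. The carbon-nitrogen triple bond at C5 is drawn as a double bond on the right-hand side. The one group that is changed is the substituent on C5: a phenyl group in the phenyl member, a cyano group in the cyano member. On the left-hand side this group sits on C5, at the other end of the chain from C9; on the right-hand side it sits on C5 beside H9. On both sides it stands directly on an atom whose bonds change.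

Either member's reaction energy is a difference between the reactant and the product, each at its lowest located minimum: right-hand side less left-hand side; the four numbers rest on the structures optimised at B3LYP-D3(BJ)/def2-SVP, on which the harmonic frequencies are computed at the same level; reaction energies are ranked with their signs, the more negative being the lower, and not ranked at 1.0 kcal/mol or less apart; the reaction energies compared come from the single level B3LYP-D3(BJ)/def2-SVP, for the gas phase; free energy is meant at 298.15 K, with each molecule as an ideal gas at 1 atm.

In electronic energy, -24.9 kcal/mol is computed as the reaction energy of the phenyl member, -21.4 kcal/mol as that of the cyano member; the phenyl member's reaction energy is the lower of the two, by 3.5 kcal/mol.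

In free energy the reaction energy of the phenyl member is -21.7 kcal/mol and that of the cyano member -19.7 kcal/mol; the phenyl member's reaction energy is the lower of the two, by 2.0 kcal/mol.

Subtracting the phenyl member's reaction energy from the cyano member's gives the energy of a formal exchange: the cyano member's reaction forwards, the phenyl member's backwards.

The phenyl member's reaction energy shifts by +3.2 kcal/mol between electronic energy and free energy; the cyano member's shifts by +1.7 kcal/mol; the difference between the two changes by 1.5 kcal/mol, from +3.5 kcal/mol to +2.0 kcal/mol.

In this class, where 123 pairs of 113 reactions are counted, the median shift of a reaction energy is 2.1 kcal/mol in size, the median change of a difference 0.5 kcal/mol; eight in ten differences change by 1.0 kcal/mol or less; 88 pairs can be ranked in electronic energy, and in free energy the ranking is unchanged in 78, reversed in none and lost, as too close, in 10; this pair was itself counted for the class.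

If a pair is a new one of this class, carry the difference in electronic energy over unchanged; eight times out of ten the difference in free energy lies within 1.0 kcal/mol of that; in 78 of the 88 ranked pairs the lower member stays the same; a difference changes by 0.5 kcal/mol in the median, a reaction energy on its own shifts by 2.1 kcal/mol: at least twice as much; what is measured is the change of the kind of energy, not the error of the harmonic treatment.

This pair: a change of 1.5 kcal/mol in the difference, outside the 1.0 kcal/mol that covers eight pairs in ten; the ranking is the same both times: the phenyl member lies lower in electronic energy and in free energy.

How often such an estimate holds was counted on some computed cases of the class; for further cases it may hold less often.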